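Start with what is drawn. The reactant `[H]/[N:2]=[C:3](\C)[CH:1](O)[CH2:4]C` is an imine. Its carbon C3 carries a methyl group and is joined to C1. C1 bears a hydroxyl group, and next to it sits C4, a methylene carbon that carries a methyl group and the hydrogen H4. The nitrogen N2 has one hydrogen of its own.

The products are the enol `C/[CH:4]=[CH:1]/O` and the fragment `C[C-:3]=[NH2+:2]`, drawn with a negative charge on C3 and a positive charge on N2. To get there, N2-H4 forms, C1-C3 breaks and C4-H4 breaks. C1-C4 rises to a double bond, and the hydroxyl group ends up on that new alkene.

What would one make of this from the drawings alone? The forecaster pictured a cyclic hydrogen transfer that would fragment the chain in a single pass over one transition state. The forecaster reasoned that a fragment drawn with separated charges should be costly to make without a surrounding medium, and that the methyl group on C3 would give the negative carbon no help. The forecaster concluded that so unfavourable a step should push the transition state toward the product side. The forecaster thought that the hydrogen would move ahead of the carbon-carbon cleavage, since the nitrogen should accept it readily and the cleavage was expected to be the expensive part. The forecaster argued that fragmentations of this type should be demanding in plain alkyl chains, and that the poor fragment would add to the cost.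

Now walk the path from the reactant end. Two conventions are needed for that: what follows is electronic energy at B3LYP-D3(BJ)/def2-SVP in the gas phase wherever nothing else is named, with each barrier counted from the minimum at the reactant end of the path, and by bond order is meant the Wiberg bond order in the IAO basis.

Look at where H4 stands between its two partners, and at the link from C1 to the imine carbon, near the start of the stretch: at 2% of the stretch of the path in which the bonds change the electronic energy at B3LYP-D3(BJ)/def2-SVP in the gas phase is 22.4 kcal/mol above the minimum at the reactant end of the path, with N2-H4 at 1.97 Å (bond order 0.04), C1-C3 at 1.71 Å (0.89), C4-H4 at 1.10 Å (0.90).

The next thing to ask is how the two bonds to H4 relate to each other. In the calculation, along the path C4-H4 and N2-H4 change together. Regarding the hydrogen transfer against the carbon-carbon cleavage, the blind forecast that C4-H4 would change before C1-C3 along the path stays open: the calculation does not settle it.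

Where does the top of the hill stand? On that question, the forecast that the transition state would be late holds: judged by how far the bond changes have come, the transition state is late. As to the number of stages, the forecast that the path would run in one stage holds: the path runs in one stage.

Then go to the far end and look at the same three contacts again, now with H4 on nitrogen and the two fragments moving apart: at 99% of the stretch of the path in which the bonds change the electronic energy at B3LYP-D3(BJ)/def2-SVP in the gas phase is 62.7 kcal/mol above the minimum at the reactant end of the path, with N2-H4 at 1.03 Å (bond order 0.85), C1-C3 at 2.53 Å (0.10), C4-H4 at 2.17 Å (0.04).

What remains is the height of the climb. The path's own top corresponds to a 70.5 kcal/mol barrier in electronic energy above the minimum at the reactant end of the path at B3LYP-D3(BJ)/def2-SVP in the gas phase. A single-point check on the same geometries returns a 75.6 kcal/mol barrier in electronic energy above the minimum at the reactant end of the path at ωB97M-V/def2-TZVP//B3LYP-D3(BJ)/def2-SVP in the gas phase. The blind forecast of 52.0 kcal/mol for the barrier in electronic energy above the minimum at the reactant end of the path at B3LYP-D3(BJ)/def2-SVP in the gas phase came out 18.5 kcal/mol too low.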